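`CN(C)C(=O)[C@:1]12[CH:8]=[CH:6][C@H:4]([CH2:3][CH2:9]1)[C:2](C#N)=[C:7]2C#N`

How far apart do two kinds of calculation put the barrier of this step, and what do I allow for on a next step of its class?

A dimethylamide group sits on C1, cyano groups sit on C2 and C7, and a lone hydrogen sits on C4 in the step `CN(C)C(=O)[C@:1]12[CH:8]=[CH:6][C@H:4]([CH2:3][CH2:9]1)[C:2](C#N)=[C:7]2C#N>>CN(C)C(=O)[c:1]1[cH:8][cH:6][cH:4][c:2](C#N)[c:7]1C#N.[CH2:3]=[CH2:9]`. The step drawn here, read from left to right, is a retro-Diels-Alder loss of an alkene from a bicyclooctadiene to an arene.

Let us read the reactant slowly. It has two bridgehead carbons, C1 and C4, and three bridges run between them. One bridge is C8 and C6, joined by a double bond, each carrying one hydrogen. A second is C7 and C2, also joined by a double bond, and these are the two atoms that carry the cyano groups: C7 is bonded to C1, and C2 is bonded to C4. The third bridge is saturated and consists of two methylene carbons, C9 on C1 and C3 on C4. The four bonds of C1 go to the amide carbonyl carbon, C7, C8 and C9. The four bonds of C4 go to its hydrogen, C2, C3 and C6.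

Now the changes. Two bonds break, C1-C9 and C4-C3, and the saturated bridge is cut from both bridgeheads. C3-C9 rises to a double bond, and those two methylene carbons leave as ethene. C1-C8, C1-C7, C6-C4 and C4-C2, each drawn single in the reactant, gain double-bond character. The six carbons C1, C8, C6, C4, C2 and C7 already form a ring in the reactant. In the product `CN(C)C(=O)[c:1]1[cH:8][cH:6][cH:4][c:2](C#N)[c:7]1C#N` that ring is an arene: C1 bears the dimethylamide group, C7 and C2 bear the cyano groups, and C8, C6 and C4 bear one hydrogen each.

On geometries from B3LYP-D3(BJ)/def2-SVP throughout: electronic energies in the gas phase, with barriers from the reactant at its lowest located minimum. The barrier of this step: 33.3 kcal/mol at M06-2X/def2-TZVP; 36.2 kcal/mol at ωB97M-V/def2-TZVP; the move, +2.9 kcal/mol. Eight of ten of the 112 steps of its class computed alike show a move between +2.9 kcal/mol and +3.5 kcal/mol, with a median of +3.2 kcal/mol: this step lies at the lower edge of that span. Add the class's median to a barrier at M06-2X/def2-TZVP: in eight of ten or more of these steps the sum lay within 0.3 kcal/mol of the barrier at ωB97M-V/def2-TZVP; on a next step of the class allow for as much. For this step too the sum came within the allowance: 36.5 kcal/mol, 0.3 kcal/mol from its barrier at ωB97M-V/def2-TZVP; with nothing added the two barriers lie 2.9 kcal/mol apart; this step is itself among the 112 steps counted.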